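How far along the path from reactants to product does the saddle point of this step lie, and where does that place it among the steps of its class?

The answer starts at the reactant end of the path, before any bond has started to change, where two separate molecules stand on the left of `CC[C:5](C)=[N+:2]=[N-:8].CS[C:3]#[CH:6]>>CC[C@@:5]1(C)[N:2]=[N:8][CH:6]=[C:3]1SC`. The step drawn here, read from left to right, is a 1,3-dipolar cycloaddition of a diazo compound to an alkyne.

The diazo compound is a chain of three reacting atoms, C5, N2 and N8. C5 is double-bonded to N2, and N2 is double-bonded to N8. N2 bears the formal positive charge and N8 the formal negative charge. C5 holds an ethyl group and a methyl group and has no hydrogen, whereas N8 is the bare end of the chain. The alkyne is neutral and has C3 triple-bonded to C6. C3 bears the sulfur of a methylthio group, so a sulfur atom sits directly on a reacting carbon. C6 bears one hydrogen atom and is the open end of the alkyne.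

Reading from left to right, two new bonds join the molecules. C5-C3 forms between the carbon with the ethyl and methyl groups and the carbon with the sulfur. N8-C6 forms between the end nitrogen and the carbon with the hydrogen. No drawn bond breaks. C5-N2 drops to a single bond, and C3-C6 drops to a double bond. N2-N8 stands as a double bond in both drawings. The formal charges are gone on the right, where the product is a neutral ring that runs C5, N2, N8, C6, C3 and back to C5. In that product C5 has four different neighbours: the ethyl group, the methyl group, N2 and C3. It is drawn with one definite configuration. C3 still carries the methylthio group and lies next to C5, while C6 still carries its hydrogen and lies next to N8. At the saddle point between these two ends, the reacting atoms form a ring of five atoms.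

Counted from the complex of the two partners, the energies are electronic, at B3LYP-D3(BJ)/def2-SVP in the gas phase; how far a bond has come is measured by the share made of its change in Wiberg bond order from end to end of the path. 11.8 kcal/mol is the barrier, -55.1 kcal/mol the reaction energy. The saddle point has C5-C3 at 2.35 Å (bond order 0.25) and N8-C6 at 2.27 Å (bond order 0.27). There the two forming bonds have come 24% of their way on the mean; in its class, 233 steps computed alike, the median is 27% and eight of ten lie between 23% and 30%: this step lies at the lower edge of that span. Halved at the median of their reaction energies, -44.0 kcal/mol, these steps show a median of 25% at the saddle points of the more downhill half and of 28% in the other half: in this class the bonds have come less far at the saddle points of the more downhill steps; this step is of the more downhill half. Its class beside two others computed alike, in the order of their median reaction energies; each gives that median and the median of how far the bonds have come at the saddle points: this step's class, 233 steps: -44.0 kcal/mol, 27%; a [2+2] cycloaddition of a ketene with a carbonyl compound to a beta-lactone, 342 steps: -30.7 kcal/mol, 34%; an electrocyclic ring opening of a cyclobutene, 210 steps: -9.5 kcal/mol, 45%.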